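Two bonds are at stake in `CC(=O)c1ccc[c:4]([N+:8]#[C-:7])c1>>CC(=O)c1ccc[c:4]([C:7]#[N:8])c1`: C4-C7 has to form and C4-N8 has to break. As drawn, from left to right, this step is a rearrangement of an isocyanide to a nitrile.

What is the reactant? Its core is a benzene ring of six carbons carrying two substituents. C4 is one of the ring carbons, and it bears the nitrogen N8. N8 is joined by a triple bond to the terminal carbon C7, and C7 has no other neighbour. As drawn, N8 carries a formal positive charge and C7 a formal negative charge, so this substituent has no net charge.

Where does the other substituent stand? An acetyl group sits on the ring, with one ring carbon between its point of attachment and C4: the two substituents are meta to each other. The acetyl group is a carbonyl carbon bearing its oxygen and a methyl group. The remaining four ring carbons each bear a hydrogen.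

Which atom changes its partner? C4 is the ring atom at which the change takes place. It is bonded to N8 on the left of the arrow and to C7 on the right.

What is new in the product? C4 now bears C7 through the new bond C4-C7, and N8 is the terminal atom of a cyano group, bonded to C7 alone. The triple bond between C7 and N8 is drawn on both sides, and the product carries no formal charges.

What stays as drawn? The acetyl group and the four ring hydrogens appear unchanged on both sides, and each side is a single molecule of the same molecular formula.

Counted from the reactant at its lowest located minimum; in this class one molecule passes through the saddle point; all at B3LYP-D3(BJ)/def2-SVP in the gas phase, the geometries and harmonic frequencies too. Vibrations keep half a quantum each even at absolute zero: the zero-point energy; its change on the way to the saddle point goes into the barrier. 42.1 kcal/mol in electronic energy, 40.5 kcal/mol with zero-point energy: a correction of -1.6 kcal/mol. 192 reactions of the class are counted: their median correction is -1.6 kcal/mol, and four of five run from -1.8 kcal/mol to -1.6 kcal/mol. For a further reaction of the class: its electronic barrier less 1.6 kcal/mol, margin 0.2 kcal/mol: enough in at least four of five counted reactions. For this reaction the median correction gives 40.5 kcal/mol, the computed barrier 40.5 kcal/mol: a gap of 0.0 kcal/mol, inside the margin.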